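Question: for the rearrangement `C=[C:4]=[N:2][C:1](=O)[CH3:5]>>C=[C:4]([N:2]=[C:1]=O)[CH3:5]`, what would one forecast from the structures alone for the transition state and the barrier, and what does the calculation give?

The forecaster thought at once of a shift of the methyl carbon C5 around the nitrogen N2. It reasoned that C5 would have to bridge its two carbon partners inside a tight four-membered arrangement. The forecaster argued that a methyl group would bring neither a lone pair nor a pi system of its own to such a bridge, so that the migrating carbon should be close to five-coordinate. Partial bonds to both carbon partners were expected, with the forming contact somewhat the longer of the two. The forecaster judged alkyl shifts of this kind to be intrinsically costly. It thought that an electrophilic C4 could help by taking up the methyl group with its bonding electrons, and that the lone pair on N2 could steady cationic character growing at C1. The barrier was nonetheless expected to be high. The forecaster reasoned that a bridging methyl should give an almost symmetric geometry, so that the transition state should be central.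

Read off the drawings, the answer begins with the bonds. In the reactant `C=[C:4]=[N:2][C:1]([CH3:5])=O` the methyl carbon C5 is bonded to the carbonyl carbon C1, and in the product `C=[C:4]([CH3:5])[N:2]=[C:1]=O` it is bonded to C4. C5-C1 breaks and C5-C4 forms. The reacting atoms C5, C1, N2 and C4 make up a ring of four atoms at the transition state.

The saddle point and the energies are the RGD1 data set's: electronic energies at B3LYP-D3/TZVP in the gas phase, each side as the set optimised it. The set assigned the saddle point to this reaction with a trained classifier and reports no path followed from it at a DFT level. Bond orders (Wiberg, IAO basis) and IAO charges are ours, at B3LYP-D3(BJ)/def2-SVP on the set's geometries. The set lists the step the other way round, so the barrier at the set's level is counted from the set's energies of the saddle point and of the side told here as the reactant.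

The optimised saddle point has C5-C1 measuring 1.88 Å at the transition state. For this breaking bond, the forecast of 2.05 Å for C5-C1 is 0.17 Å longer than the calculated value. The contact to the other carbon appears with C5-C4 measuring 2.03 Å. The forecast of 2.15 Å for C5-C4 is 0.12 Å longer than the calculated value and counts as a hit.

The bond orders describe the same picture: the methyl carbon keeps a bond order of 0.51 for C5-C1 and shows a bond order of 0.37 for C5-C4. The two bonds at nitrogen come with a bond order of 1.37 for C4-N2 and a bond order of 1.32 for N2-C1. Expressed as shares of change, C5-C1 has made 49% of its change in bond order, and C5-C4 has made 35% of its change in bond order. On average the two forming and breaking bonds stand at 42% of their change in bond order. As to where the saddle point stands between the two sides: the blind forecast that the transition state would be central holds: the transition state is central.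

The energies come next. The balance between the two sides is a reaction energy that comes to -20.5 kcal/mol. The back reaction faces a 94.1 kcal/mol reverse barrier above the product. In the direction asked about, the calculation finds a barrier of 73.6 kcal/mol above the reactant. On that height, the blind forecast of 52.0 kcal/mol for the barrier lies 21.6 kcal/mol under the calculated value.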